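We begin with the two alkenes as drawn, `C[C:4](C)=[CH:8]CC#N` and `C[C:4](C)=[CH:8][N+](=O)[O-]`. In both, C4 carries two methyl groups, and C8 carries one hydrogen and the group that we vary. Their partner is `C/[N+:1]([CH2-:2])=[CH:7]/C`, with a methyl group on N1 and a methyl group on C7. We write the step for the cyanomethyl member as `C/[N+:1]([CH2-:2])=[CH:7]/C.C[C:4](C)=[CH:8]CC#N>>C[N:1]1[CH2:2][C@@H:8](CC#N)[C:4](C)(C)[C@@H:7]1C`, and for the nitro member as `C/[N+:1]([CH2-:2])=[CH:7]/C.C[C:4](C)=[CH:8][N+](=O)[O-]>>C[N:1]1[CH2:2][C@@H:8]([N+](=O)[O-])[C:4](C)(C)[C@@H:7]1C`. C7-C4 forms, C2-C8 forms, and a ring of five atoms closes. The one change sits on C8, an atom that gains a bond. In the cyanomethyl member a methylene group stands between C8 and the cyano group; in the nitro member the nitrogen of the nitro group is bonded to C8 directly.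

What should that change do? The forecaster reasoned that the barrier should depend on how far the group on C8 lowers the empty orbital of the alkene. It reasoned that the methylene spacer would leave the cyano group only a weak inductive pull. It thought that the nitro group would pull strongly through conjugation with the double bond. The forecaster concluded that the nitro member would have the lower barrier, and it judged that the gap would equal the difference between an activated alkene and an essentially unactivated one.

Unless something else is named, barriers are counted from the separated molecules and given in electronic energy, in the gas phase, at ωB97M-V/def2-TZVP//B3LYP-D3(BJ)/def2-SVP. The blind forecast that the nitro member would have the lower barrier holds: the barrier in electronic energy above the separated molecules at ωB97M-V/def2-TZVP//B3LYP-D3(BJ)/def2-SVP in the gas phase for the nitro member, -3.4 kcal/mol, is lower than that for the cyanomethyl member, 5.6 kcal/mol. On the size of the gap, the blind forecast of 9.0 kcal/mol for the gap by which the nitro member would lie below the other, both barriers taken in electronic energy above the separated molecules at ωB97M-V/def2-TZVP//B3LYP-D3(BJ)/def2-SVP in the gas phase, came out exactly right, which counts as a hit. Going from the cyanomethyl member to the nitro member, the barrier in electronic energy above the separated molecules at ωB97M-V/def2-TZVP//B3LYP-D3(BJ)/def2-SVP in the gas phase of the nitro member lies 9.0 kcal/mol below that of the cyanomethyl member.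

Now we look at the two transition states, one bond at a time. Bond orders are Wiberg bond orders in the IAO basis and charges are IAO charges, at B3LYP-D3(BJ)/def2-SVP. The group sits on C8, and we ask about C2-C8 and then C7-C4. At the transition state of the cyanomethyl member, C2-C8 and C7-C4 are about equally far along. At the transition state of the nitro member, C2-C8 is less advanced than C7-C4. How evenly do the two bonds change across the pair of members? The synchronicity at the transition state of the nitro member, 0.63, is smaller than that at the transition state of the cyanomethyl member, 1.00. And how far have they come? The mean share of their change in bond order that the two forming bonds have made at the transition state of the cyanomethyl member, 28%, is larger than that at the transition state of the nitro member, 21%, and the transition state is early in both members. Where does the step end once the ring has closed? The reaction energy in electronic energy between the separate, relaxed molecules of the two sides at ωB97M-V/def2-TZVP//B3LYP-D3(BJ)/def2-SVP in the gas phase for the nitro member, -72.5 kcal/mol, is lower than that for the cyanomethyl member, -70.6 kcal/mol.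

Back at the transition states, we turn to the charges on the four carbons of the new bonds. The two members are about the same in the charge on C7 and the charge on C8, all at the transition state. We leave C7 and C8 there and move to the methylene end, C2. The charge on C2 at the transition state of the nitro member, -0.26 e, is more positive than that at the transition state of the cyanomethyl member, -0.30 e. Then we come to the carbon with the two methyl groups, C4. The charge on C4 at the transition state of the cyanomethyl member, 0.00 e, is more negative than that at the transition state of the nitro member, 0.04 e. And the charge on C4 at the transition state, does it go with the barrier here?

In this pair the lower barrier in electronic energy above the separated molecules at ωB97M-V/def2-TZVP//B3LYP-D3(BJ)/def2-SVP in the gas phase goes with the more positive charge on C4 at the transition state.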